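Study notes, azide plus alkyne. The azide `COC[N:2]=[N+:6]=[N-:7]` carries a methoxymethyl group on N2, with N6 in the middle and N7 at the free end of the chain. The alkyne `c1cc([C:8]#[CH:5])co1` has the furan ring on C8, and C5 is the terminal carbon with its hydrogen. The drawn product is `COC[n:2]1[n:6][n:7][c:8](-c2ccoc2)[cH:5]1`. The step drawn here, read from left to right, is a 1,3-dipolar cycloaddition of an azide to an alkyne. Reading the drawing, two bonds form, N2-C5 and N7-C8, so a ring of five atoms closes through N2, N6, N7, C8 and C5. The methoxymethyl group stays on N2, the furan ring stays on C8, and the hydrogen stays on C5.

How high, and how far down? The forecaster reasoned that the azide would behave much like a plain alkyl azide. The furan ring was thought to lower the barrier slightly. The forecaster expected a sluggish addition without a catalyst. The forecaster argued that trading pi bonds for two sigma bonds and an aromatic ring should make the step strongly exothermic.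

Now for the energies. What follows is electronic energy at ωB97M-V/def2-TZVP on geometries from B3LYP-D3(BJ)/def2-SVP in the gas phase, with each barrier counted from the separated molecules, wherever nothing else is named. The climb to the saddle point comes out as a barrier of 19.2 kcal/mol above the separated molecules, in electronic energy at ωB97M-V/def2-TZVP//B3LYP-D3(BJ)/def2-SVP in the gas phase. The blind forecast of 24.0 kcal/mol for the barrier in electronic energy above the separated molecules at ωB97M-V/def2-TZVP//B3LYP-D3(BJ)/def2-SVP in the gas phase proved 4.8 kcal/mol too high.

Next, the same saddle point in other kinds of energy. Zero-point energy brings us to a barrier of 19.8 kcal/mol above the separated molecules, in electronic energy with zero-point energy at ωB97M-V/def2-TZVP//B3LYP-D3(BJ)/def2-SVP in the gas phase. The enthalpy entry is a barrier of 19.5 kcal/mol above the separated molecules, in enthalpy at ωB97M-V/def2-TZVP//B3LYP-D3(BJ)/def2-SVP in the gas phase. Free energy gives a barrier of 32.1 kcal/mol above the separated molecules, in free energy (harmonic, 1 atm) at ωB97M-V/def2-TZVP//B3LYP-D3(BJ)/def2-SVP in the gas phase. Treating the low modes separately gives a barrier of 33.1 kcal/mol above the separated molecules, in free energy (low modes after Grimme, 1 atm) at ωB97M-V/def2-TZVP//B3LYP-D3(BJ)/def2-SVP in the gas phase.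

The standard state says at which concentration or pressure every species is counted, and for dissolved species it is a fixed concentration instead of a fixed gas pressure. Switching to that convention, the harmonic treatment gives a barrier of 30.2 kcal/mol above the separated molecules, in free energy (harmonic, 1 M) at ωB97M-V/def2-TZVP//B3LYP-D3(BJ)/def2-SVP in the gas phase. The low-mode treatment then gives a barrier of 31.2 kcal/mol above the separated molecules, in free energy (low modes after Grimme, 1 M) at ωB97M-V/def2-TZVP//B3LYP-D3(BJ)/def2-SVP in the gas phase.

Last, where the step leads. The geometry method gives a reaction energy of -67.1 kcal/mol between the minima at the two ends of the path, in electronic energy at B3LYP-D3(BJ)/def2-SVP in the gas phase. The single-point method gives a reaction energy of -68.8 kcal/mol between the minima at the two ends of the path, in electronic energy at ωB97M-V/def2-TZVP//B3LYP-D3(BJ)/def2-SVP in the gas phase. Relaxing the molecules apart gives a reaction energy of -74.7 kcal/mol between the separate, relaxed molecules of the two sides, in electronic energy at ωB97M-V/def2-TZVP//B3LYP-D3(BJ)/def2-SVP in the gas phase. The blind forecast of -62.0 kcal/mol for the reaction energy in electronic energy between the separate, relaxed molecules of the two sides at ωB97M-V/def2-TZVP//B3LYP-D3(BJ)/def2-SVP in the gas phase proved 12.7 kcal/mol too high.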